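`C[C:5]#[N+:3][CH2-:1].c1csc([C:4]#[CH:8])c1`

Two bonds have to be made, C5-C8 and C1-C4, and the whole change is written here: `C[C:5]#[N+:3][CH2-:1].c1csc([C:4]#[CH:8])c1>>C[C:5]1=[N:3][CH2:1][C:4](c2cccs2)=[CH:8]1`. No bond is drawn as broken. Both new bonds join carbon to carbon. On the left, C1 is the methylene end of the ylide and carries the formal minus charge, N3 carries the formal plus charge, and C5 carries the methyl group. In the alkyne, C4 bears the thiophene ring and C8 is the terminal carbon with its one hydrogen. Note to self: the two alkyne carbons differ, and the drawing pairs them off in one way, C1 with C4 and C5 with C8.

On the right there are no formal charges left. C8-C4 and C5-N3 are each drawn triple on the left and double on the right. The methyl group stays on C5, the thiophene ring stays on C4, C8 keeps its hydrogen and C1 keeps its two. The product has a new five-membered ring beside the thiophene ring. Going round it, the atoms are C5, N3, C1, C4 and C8. Three of them come from the ylide and two from the alkyne. As drawn, from left to right, this step is a 1,3-dipolar cycloaddition of a nitrile ylide to an alkyne.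

The setting, unless another is named: electronic energy, B3LYP-D3(BJ)/def2-SVP, the gas phase, with a barrier measured from the complex of the two partners. The bond orders are of Wiberg's kind, in the IAO basis.

Along the path, the atoms to watch are C5 and C8, and C1 and C4. In the calculation, 2% into the stretch of the path in which the bonds change, the electronic energy at B3LYP-D3(BJ)/def2-SVP in the gas phase stands at 6.3 kcal/mol above the complex of the two partners; C5-C8 is 2.64 Å long (bond order 0.08), C1-C4 is 2.97 Å long (0.05).

Where does the transition state lie? The transition state is reached at 28% of the stretch of the path in which the bonds change. Judged by how far the bond changes have come at the transition state, 18% on average (under 40% early, over 60% late), the transition state is early; the per cent of the stretch says where it lies on the way, which is another measure.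

How high does the energy go at that point? The calculation gives a barrier of 9.2 kcal/mol above the complex of the two partners, in electronic energy at B3LYP-D3(BJ)/def2-SVP in the gas phase, alongside a barrier of 11.5 kcal/mol above the complex of the two partners, in electronic energy at ωB97M-V/def2-TZVP//B3LYP-D3(BJ)/def2-SVP in the gas phase.

Back to C5 and C8, and to C1 and C4. How long are the two new bonds, and what bond orders do they carry, beyond the saddle point? 75% into the stretch of the path in which the bonds change, the electronic energy at B3LYP-D3(BJ)/def2-SVP in the gas phase stands at 32.1 kcal/mol below the complex of the two partners; C5-C8 is 1.79 Å long (bond order 0.88), C1-C4 is 1.98 Å long (0.74). The point at 75% of that stretch is not the path's end: its energy stands 58.5 kcal/mol above the minimum at the product end of the path. For the step, the calculation finds a reaction energy of -90.6 kcal/mol between the minima at the two ends of the path, in electronic energy at B3LYP-D3(BJ)/def2-SVP in the gas phase.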